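`N#C[C:7]#[N+:8][O-:2].C[C:4]1=[CH:3]CCCC1=O`

Look first at the ring partner, `C[C:4]1=[CH:3]CCCC1=O`. You see a six-membered ring with a ketone. C4 carries the methyl group and sits next to the carbonyl carbon, and its double bond runs to C3, which carries one hydrogen. The other partner is a three-atom chain of C7, N8 and O2: `N#C[C:7]#[N+:8][O-:2]` in the cyano member and `[O-][N+]#CBr` in the bromo member.

What differs between the two? Just the group on C7. Now see what has to happen to the atoms. C7-C4 forms, O2-C3 forms, and a new five-membered ring closes across the old double bond. The varied group therefore sits directly on an atom that gains a bond.

What would you expect from that? The forecaster reasoned that C4 would be the nucleophilic end of the alkene. It thought that C7 would be the electrophilic end of the dipole. A cyano group should pull electron density out of the dipole and make C7 more electrophilic. Bromine was expected to withdraw only inductively, while its lone pairs would push density back. The cyano group should also delocalize the charge on the bending dipole and ease that distortion. The forecaster concluded that the cyano member should have the lower barrier, and it guessed the size of the gap.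

Barriers are counted from the separated molecules; unless something else is named they are given in electronic energy, in the gas phase, at ωB97M-V/def2-TZVP//B3LYP-D3(BJ)/def2-SVP. On the direction, the blind forecast that the cyano member would have the lower barrier does not hold: the barrier in electronic energy above the separated molecules at ωB97M-V/def2-TZVP//B3LYP-D3(BJ)/def2-SVP in the gas phase for the bromo member, 8.7 kcal/mol, is lower than that for the cyano member, 12.7 kcal/mol. The blind forecast of 2.0 kcal/mol for the gap by which the cyano member would lie below the other, both barriers taken in electronic energy above the separated molecules at ωB97M-V/def2-TZVP//B3LYP-D3(BJ)/def2-SVP in the gas phase, came out 6.0 kcal/mol too large.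

What does the swap on C7 do to the barrier? The barrier in electronic energy above the separated molecules at ωB97M-V/def2-TZVP//B3LYP-D3(BJ)/def2-SVP in the gas phase of the bromo member lies 4.0 kcal/mol below that of the cyano member.

Now take each transition state in turn. Bond orders are Wiberg bond orders in the IAO basis and charges are IAO charges, at B3LYP-D3(BJ)/def2-SVP. The transition state is early in both members, and the two members are about the same in the mean share of their change in bond order that the two forming bonds have made, the charge on C4, the charge on C3 and the synchronicity, all at the transition state.

Go next to the atom that carries the varied group. What charge do you find on C7? The charge on C7 at the transition state of the bromo member, -0.12 e, is more negative than that at the transition state of the cyano member, -0.01 e. And at the oxygen end of the chain? The charge on O2 at the transition state of the bromo member, -0.31 e, is more negative than that at the transition state of the cyano member, -0.27 e.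

Where does the step end? As drawn, C4-C3 drops to a single bond and C7-N8 drops to a double bond. C4 keeps its methyl group, and C7 keeps the varied group. The two products are `C[C@]12C(=O)CCC[C@H]1ON=C2C#N` and `C[C@@]12C(=O)CCC[C@@H]1ON=C2Br`. For the energy of the whole step, the reaction energy in electronic energy between the separate, relaxed molecules of the two sides at ωB97M-V/def2-TZVP//B3LYP-D3(BJ)/def2-SVP in the gas phase for the bromo member, -53.4 kcal/mol, is lower than that for the cyano member, -47.6 kcal/mol.

Finally, you can set the geometry's own level beside all this: the barrier in electronic energy above the separated molecules at B3LYP-D3(BJ)/def2-SVP in the gas phase for the bromo member, 3.9 kcal/mol, is lower than that for the cyano member, 9.4 kcal/mol.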